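The question is how high the barrier of this step stands at each of several levels of theory, all taken on one set of optimised structures.

In `CC[N+:1](=[CH2:9])[O-:8].CC[N:6]=[C:4]=S>>CC[N:1]1[CH2:9][N:6](CC)[C:4](=S)[O:8]1`, an ethyl group sits on N1, which also carries the methylene carbon C9 and the oxygen O8, and a second ethyl group sits on N6, which is joined to C4, the carbon that carries the sulfur. N1 bears the formal positive charge and O8 the formal negative charge. Two bonds form: C9-N6 and O8-C4. C9-N1 drops to a single bond, and N6-C4 drops to a single bond, while C4 keeps its double bond to the sulfur. The product therefore holds a five-membered ring of N1, C9, N6, C4 and O8.

As drawn, from left to right, this step is a 1,3-dipolar cycloaddition of a nitrone to an isothiocyanate. This way round at the carbon-nitrogen double bond is one of several ways in which these two partners could add: at either double bond of the isothiocyanate group, and either way round at each; calculation alone does not settle which way such partners take in an experiment.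

At the saddle point the reacting atoms form a ring of five atoms, and the arrangement is exo. The saddle point and the minima on both sides were optimised at B3LYP-D3(BJ)/def2-SVP; every other level in this answer is a single point on those geometries. Three questions are open. How high is the barrier at the level of the geometry? What reaction energy belongs to it? By how much does each other level shift the barrier?

The level is B3LYP-D3(BJ)/def2-SVP in the gas phase, the energies are given in electronic energy and a barrier is counted from the separated molecules, unless something else is named. For this step the calculation gives a 12.5 kcal/mol barrier in electronic energy above the separated molecules at B3LYP-D3(BJ)/def2-SVP in the gas phase. Across the whole step there is a reaction energy of -27.5 kcal/mol in electronic energy between the separate, relaxed molecules of the two sides at B3LYP-D3(BJ)/def2-SVP in the gas phase.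

Two levels with one functional and two basis sets come next. The single point on the first yields an 11.5 kcal/mol barrier in electronic energy above the separated molecules at M06-2X/6-311+G(d,p)//B3LYP-D3(BJ)/def2-SVP in the gas phase. For the two sides of the reaction it yields a reaction energy of -31.1 kcal/mol in electronic energy between the separate, relaxed molecules of the two sides at M06-2X/6-311+G(d,p)//B3LYP-D3(BJ)/def2-SVP in the gas phase. With B3LYP-D3(BJ)/def2-SVP as the reference, M06-2X/6-311+G(d,p)//B3LYP-D3(BJ)/def2-SVP moves the barrier, counted from the separated molecules, by no more than 1.0 kcal/mol, in electronic energy in the gas phase: the two values count as about the same.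

What does the other basis set give on the same structures? Its single point yields a 13.8 kcal/mol barrier in electronic energy above the separated molecules at M06-2X/def2-TZVP//B3LYP-D3(BJ)/def2-SVP in the gas phase. The two sides of the reaction then stand at a reaction energy of -29.1 kcal/mol in electronic energy between the separate, relaxed molecules of the two sides at M06-2X/def2-TZVP//B3LYP-D3(BJ)/def2-SVP in the gas phase. With B3LYP-D3(BJ)/def2-SVP as the reference, M06-2X/def2-TZVP//B3LYP-D3(BJ)/def2-SVP gives a barrier, counted from the separated molecules, that is 1.3 kcal/mol higher, in electronic energy in the gas phase.

Two levels remain, each with a functional of its own and the basis set of a level already taken. The first of them assigns the step a 12.1 kcal/mol barrier in electronic energy above the separated molecules at ωB97M-V/def2-TZVP//B3LYP-D3(BJ)/def2-SVP in the gas phase. Its single points on the minima come to a reaction energy of -31.9 kcal/mol in electronic energy between the separate, relaxed molecules of the two sides at ωB97M-V/def2-TZVP//B3LYP-D3(BJ)/def2-SVP in the gas phase. With B3LYP-D3(BJ)/def2-SVP as the reference, ωB97M-V/def2-TZVP//B3LYP-D3(BJ)/def2-SVP moves the barrier, counted from the separated molecules, by no more than 0.4 kcal/mol, in electronic energy in the gas phase: the two values count as about the same.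

The last single points assign the step a 14.4 kcal/mol barrier in electronic energy above the separated molecules at ωB97X-D/6-311+G(d,p)//B3LYP-D3(BJ)/def2-SVP in the gas phase. For the minima they come to a reaction energy of -29.0 kcal/mol in electronic energy between the separate, relaxed molecules of the two sides at ωB97X-D/6-311+G(d,p)//B3LYP-D3(BJ)/def2-SVP in the gas phase. With B3LYP-D3(BJ)/def2-SVP as the reference, ωB97X-D/6-311+G(d,p)//B3LYP-D3(BJ)/def2-SVP gives a barrier, counted from the separated molecules, that is 1.9 kcal/mol higher, in electronic energy in the gas phase.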